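The question is how high the barrier of the step `C[C@@H:7]1[CH:5]=[C:8](Br)[CH2:6][C:9](=O)[O:3]1>>C/[CH:7]=[CH:5]/[C:8](Br)=[CH2:6].O=[C:9]=[O:3]` lies and what that one word covers. Start with the groups as drawn. C7 carries the methyl group and the ring oxygen O3, C8 carries the bromine and a double bond to C5, and C6 is a methylene group between C8 and the carbonyl carbon C9, which is itself bonded to O3. On the way to the products, C6-C9 and C7-O3 break, C6-C8, C5-C7 and O3-C9 rise to double bonds, and C8-C5 drops to a single bond.

As drawn, from left to right, this step is a retro-hetero-Diels-Alder loss of carbon dioxide from a 3,6-dihydro-2-pyranone to a diene.

The forecaster reasoned that breaking two single bonds would be demanding, with only a second carbonyl pi bond and a conjugated diene as gain. It expected the polar carbon-oxygen bond and the stability of carbon dioxide to ease the barrier. The forecaster reasoned that the lost bonds and the gains would nearly balance. The fragments were expected to end slightly above the reactant.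

Before any figure, the convention: barriers are counted from the reactant at its lowest located minimum; unless something else is named they are given in electronic energy, in the gas phase, at ωB97M-V/def2-TZVP//B3LYP-D3(BJ)/def2-SVP. The calculation gives a 41.0 kcal/mol barrier in electronic energy above the reactant at its lowest located minimum at ωB97M-V/def2-TZVP//B3LYP-D3(BJ)/def2-SVP in the gas phase. The blind forecast of 44.0 kcal/mol for the barrier in electronic energy above the reactant at its lowest located minimum at ωB97M-V/def2-TZVP//B3LYP-D3(BJ)/def2-SVP in the gas phase lies 3.0 kcal/mol over the calculated value.

Now the kinds of energy, starting from that bare electronic value. The first correction yields a 38.4 kcal/mol barrier in electronic energy with zero-point energy above the reactant at its lowest located minimum at ωB97M-V/def2-TZVP//B3LYP-D3(BJ)/def2-SVP in the gas phase. The next step along yields a 38.6 kcal/mol barrier in enthalpy above the reactant at its lowest located minimum at ωB97M-V/def2-TZVP//B3LYP-D3(BJ)/def2-SVP in the gas phase. The free energy of activation is the difference in free energy between the saddle point and the reactant. For this step that quantity comes to a 38.8 kcal/mol barrier in free energy (harmonic, 1 atm) above the reactant at its lowest located minimum at ωB97M-V/def2-TZVP//B3LYP-D3(BJ)/def2-SVP in the gas phase. A different treatment of the low modes brings a 38.3 kcal/mol barrier in free energy (low modes after Grimme, 1 atm) above the reactant at its lowest located minimum at ωB97M-V/def2-TZVP//B3LYP-D3(BJ)/def2-SVP in the gas phase. A change of standard state brings a 38.8 kcal/mol barrier in free energy (harmonic, 1 M) above the reactant at its lowest located minimum at ωB97M-V/def2-TZVP//B3LYP-D3(BJ)/def2-SVP in the gas phase. With both changes in place stands a 38.3 kcal/mol barrier in free energy (low modes after Grimme, 1 M) above the reactant at its lowest located minimum at ωB97M-V/def2-TZVP//B3LYP-D3(BJ)/def2-SVP in the gas phase.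

The geometries can stay while the method changes. On the geometries optimised at B3LYP-D3(BJ)/def2-SVP, the saddle point's and those of the minima on both sides, the barrier in electronic energy above the reactant at its lowest located minimum in the gas phase comes to 35.2 kcal/mol at B3LYP-D3(BJ)/def2-SVP, 35.6 kcal/mol at B3LYP/6-31G(d), 42.8 kcal/mol at ωB97X-D/def2-SVP and 41.0 kcal/mol at ωB97M-V/def2-TZVP. Two of these values can be set against the geometries' own level. In electronic energy in the gas phase, the change from B3LYP-D3(BJ)/def2-SVP to ωB97X-D/def2-SVP//B3LYP-D3(BJ)/def2-SVP raises the barrier, counted from the reactant at its lowest located minimum, by 7.6 kcal/mol. In electronic energy in the gas phase, the change from B3LYP-D3(BJ)/def2-SVP to B3LYP/6-31G(d)//B3LYP-D3(BJ)/def2-SVP moves the barrier, counted from the reactant at its lowest located minimum, by 0.4 kcal/mol, which counts as about the same.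

Last among the barriers comes the medium. Going from the gas phase to a conductor-like polarizable continuum model of acetonitrile at B3LYP-D3(BJ)/def2-SVP, in electronic energy, lowers the barrier, counted from the reactant at its lowest located minimum, by 2.9 kcal/mol. Going from the gas phase to the SMD (solvation model based on density) continuum model of acetonitrile at B3LYP-D3(BJ)/def2-SVP, in electronic energy, lowers the barrier, counted from the reactant at its lowest located minimum, by 2.0 kcal/mol. Two shifts remain. Going from the gas phase to a conductor-like polarizable continuum model of toluene at B3LYP-D3(BJ)/def2-SVP, in electronic energy, lowers the barrier, counted from the reactant at its lowest located minimum, by 1.4 kcal/mol. Going from the gas phase to the SMD (solvation model based on density) continuum model of toluene at B3LYP-D3(BJ)/def2-SVP, in electronic energy, moves the barrier, counted from the reactant at its lowest located minimum, by 0.7 kcal/mol, which counts as about the same.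

There remains the place where the step leads. The path closes with a 1.0 kcal/mol reaction energy in electronic energy between the minima at the two ends of the path at ωB97M-V/def2-TZVP//B3LYP-D3(BJ)/def2-SVP in the gas phase. The geometries' own level gives a 0.3 kcal/mol reaction energy in electronic energy between the minima at the two ends of the path at B3LYP-D3(BJ)/def2-SVP in the gas phase. The third figure of this kind is a 2.1 kcal/mol reaction energy in electronic energy between the separate, relaxed molecules of the two sides at ωB97M-V/def2-TZVP//B3LYP-D3(BJ)/def2-SVP in the gas phase. The blind forecast of 3.0 kcal/mol for the reaction energy in electronic energy between the separate, relaxed molecules of the two sides at ωB97M-V/def2-TZVP//B3LYP-D3(BJ)/def2-SVP in the gas phase lies 0.9 kcal/mol over the calculated value and counts as a hit.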